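The forecaster had only the drawn structures, the list of bonds that change, and the level and medium of the calculation to come. It had no energy, no length and no charge to lean on. The reaction is `C=CC[N+:3](=[CH2:8])[O-:2].C/[CH:6]=[CH:9]/[N+](=O)[O-]>>C=CC[N:3]1[CH2:8][C@H:9]([N+](=O)[O-])[C@@H:6](C)[O:2]1`. As drawn, one molecule carries a carbon-nitrogen double bond with a formal plus on N3 and a formal minus on O2, and an allyl group on that nitrogen. The other is an alkene with a methyl group on C6 and a nitro group on C9. To fix the names, partner A is `C=CC[N+:3](=[CH2:8])[O-:2]`, which bears O2, N3 and C8, and partner B is `C/[CH:6]=[CH:9]/[N+](=O)[O-]`, which bears C6 and C9. C8-C9 forms and O2-C6 forms, so a five-membered ring closes in the product, made of O2, N3, C8, C9 and C6. C8-N3 drops to a single bond, and C9-C6 drops to a single bond as well.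

The forecaster reasoned that the nitro group polarises the alkene. It reasoned that the carbon end of the nitrogen-oxygen partner would attack C9 (probably a mistaken view of the polarity, since that partner's nucleophilic end is O2 and the nitro group makes C6 the electrophilic carbon). On that ground it expected C8-C9 to be the tighter of the two contacts at the saddle point, and it expected O2-C6 to remain clearly longer. The forecaster thought that the methyl group on C6 would add to the reluctance at the oxygen end. Two new bonds with nothing broken should release a good deal of energy, and the forecaster inferred that the transition state would be early. For the barrier, the forecaster assumed that the electronic part would be small and that the loss of freedom on joining two molecules would push the free energy up.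

Now to the optimised saddle point, an endo one in which the reacting atoms form a ring of five atoms. On the carbon-carbon side it has C8-C9 at 2.21 Å at the transition state. The forecast of 2.20 Å for C8-C9 was 0.01 Å too short, which counts as a hit. The oxygen end comes next, and here the structure shows O2-C6 at 1.93 Å. For this contact, the forecast of 2.50 Å for O2-C6 was 0.57 Å too long.

How far have the two bonds come at that point? A word on definitions: the bond orders are of Wiberg's kind, in the IAO basis and the charges are IAO charges, at B3LYP-D3(BJ)/def2-SVP. By that yardstick C8-C9 has covered 34% of the way to its product bond order at the transition state, and O2-C6 has covered 46% of the way to its product bond order. In the calculation the two forming bonds have made 40% of their change in bond order on average. On the place of the saddle point along the way, the blind forecast that the transition state would be early does not hold: this is a central transition state.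

What remains is the height of the climb. The conventions are these: the level is ωB97M-V/def2-TZVP//B3LYP-D3(BJ)/def2-SVP in the gas phase and the energies are given in free energy (low modes after Grimme, 1 M), unless something else is named; a barrier is counted from the separated molecules. The calculation finds a barrier of 17.1 kcal/mol in free energy (low modes after Grimme, 1 M) above the separated molecules at ωB97M-V/def2-TZVP//B3LYP-D3(BJ)/def2-SVP in the gas phase. Against that figure, the blind forecast of 22.0 kcal/mol for the barrier in free energy (low modes after Grimme, 1 M) above the separated molecules at ωB97M-V/def2-TZVP//B3LYP-D3(BJ)/def2-SVP in the gas phase was 4.9 kcal/mol too high.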